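`COC[N:4]=[N+:6]=[N-:2].COC(=O)C[C:1]#[CH:9]>>COC[n:4]1[n:6][n:2][c:1](CC(=O)OC)[cH:9]1`

`COC[N:4]=[N+:6]=[N-:2].CC(=O)c1ccc([C:1]#[CH:9])cc1>>COC[n:4]1[n:6][n:2][c:1](-c2ccc(C(C)=O)cc2)[cH:9]1`

The two reactions drawn here belong to one class: read from left to right, each is a 1,3-dipolar cycloaddition of an azide to an alkyne.

The single change between the two structures is the group on C1: a (methoxycarbonyl)methyl group in the (methoxycarbonyl)methyl member, a 4-acetylphenyl group in the 4-acetylphenyl member. The azide is the same molecule in both, methoxymethyl azide: its methoxymethyl group stands on N4, and a chain of three nitrogen atoms runs from N4 through N6, which carries the formal positive charge, to N2, which carries the formal negative charge. The other molecule in each reaction is a terminal alkyne, with hydrogen on C9 and the varied group on C1. In the (methoxycarbonyl)methyl member, a methylene carbon links C1 to the carbonyl carbon of a methyl ester. In the 4-acetylphenyl member, C1 is bonded directly to a benzene ring, and the acetyl group occupies the ring carbon opposite. In both reactions two bonds form: N4-C9 and N2-C1. The changed group therefore stands on an atom that takes a new bond. No bond is drawn as broken: N4-N6, N6-N2 and C9-C1 persist as ring bonds, and the alkyne's triple bond is absent from the product. Each product is a triazole, a ring of five atoms in the sequence N4, N6, N2, C1, C9, and it keeps the varied group on C1.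

Both levels use one set of geometries, optimised at B3LYP-D3(BJ)/def2-SVP; both members' barriers are counted from the separated molecules; the barriers are given in electronic energy, in the gas phase; gaps of 1.0 kcal/mol or less are left uncalled.

For the (methoxycarbonyl)methyl member the barrier at B3LYP-D3(BJ)/def2-SVP is 11.8 kcal/mol, for the 4-acetylphenyl member it is 14.3 kcal/mol; between the two lies a gap of 2.5 kcal/mol, the (methoxycarbonyl)methyl member being the lower.

At B3LYP-D3(BJ)/def2-TZVP one finds a barrier of 16.6 kcal/mol for the (methoxycarbonyl)methyl member and of 18.2 kcal/mol for the 4-acetylphenyl member: the (methoxycarbonyl)methyl member has the lower barrier, by 1.6 kcal/mol.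

The (methoxycarbonyl)methyl member's barrier moves by +4.8 kcal/mol from B3LYP-D3(BJ)/def2-SVP to B3LYP-D3(BJ)/def2-TZVP, the 4-acetylphenyl member's by +3.9 kcal/mol; the gap between the two, counted as the 4-acetylphenyl member's barrier less the (methoxycarbonyl)methyl member's, changes from +2.5 kcal/mol to +1.6 kcal/mol, by 0.9 kcal/mol.

Among 697 counted pairs that 504 reactions of the class form, a barrier's move has a median size of 3.9 kcal/mol, a gap's move one of 0.3 kcal/mol, and eight of ten gaps move by no more than 0.7 kcal/mol; where the gap is called at B3LYP-D3(BJ)/def2-SVP, in 370 pairs, the order holds at B3LYP-D3(BJ)/def2-TZVP in 296, turns in 1 and is too close to call in 73; this pair is one of those counted.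

With a further pair of the class in view, the gap at B3LYP-D3(BJ)/def2-TZVP is estimated as the gap at B3LYP-D3(BJ)/def2-SVP, plus or minus 0.7 kcal/mol in eight cases of ten; the barriers themselves move at least twice as far: 3.9 kcal/mol in the median against 0.3 kcal/mol; none of these numbers says how accurate either level is.

For this pair the gap's move is 0.9 kcal/mol: beyond the 0.7 kcal/mol that covers eight cases of ten; the pair's order holds: the (methoxycarbonyl)methyl member has the lower barrier at B3LYP-D3(BJ)/def2-SVP and at B3LYP-D3(BJ)/def2-TZVP.

How often such an estimate holds was counted on some computed cases of the class; for further cases it may hold less often.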